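On seeing `FC(F)(F)[C:3]([CH:7]=[CH2:8])=[CH2:9].COC(=O)[C:6](Br)=[CH2:4]>>COC(=O)[C@:6]1(Br)[CH2:9][C:3](C(F)(F)F)=[CH:7][CH2:8][CH2:4]1`, the forecaster reasoned that C6 would be the awkward end of the new ring because it bore both the bromine and the ester group. The step drawn here, read from left to right, is a Diels-Alder reaction. Partner A is `[CH2:8]=[CH:7][C:3](=[CH2:9])C(F)(F)F`, which bears C3, C7, C8 and C9, and partner B is `[CH2:4]=[C:6](Br)C(=O)OC`, which bears C4 and C6.

Which of the two new bonds should be the shorter at the transition state? C4 is a terminal methylene carbon, and C9 stands next to C3, which bears the trifluoromethyl group. The forecaster expected C8 to be the more nucleophilic end of partner A, since it lay remote from that group. C8-C4 should therefore be the shorter bond. C9-C6 should be the longer one because of the load on C6 and the electron withdrawal by the trifluoromethyl group.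

What look should the transition state have as a whole? The forecaster pictured a central transition state, neither very early nor product-like.

And how high should the barrier be? The forecaster argued that the trifluoromethyl group would make partner A a poorer reaction partner than an unsubstituted diene. The bromine and the ester group should help, but the cost of bringing two molecules together should add substantially to the free energy.

Now to the calculation, and to the kind of path it traces. The path has a single stage, and the saddle point on it has a single imaginary frequency of 465i cm-1. There the reacting atoms form a ring of six atoms, in the exo arrangement.

How long are the new bonds at that point? The optimised structure has a C8-C4 distance of 2.09 Å at the transition state. The forecast of 2.12 Å for C8-C4 is 0.03 Å longer than the calculated value and counts as a hit. The second new bond comes with a C9-C6 distance of 2.47 Å. The forecast of 2.55 Å for C9-C6 is 0.08 Å longer than the calculated value and counts as a hit. The product has a C8-C4 distance of 1.53 Å at the product end of the path and a C9-C6 distance of 1.53 Å.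

The next question concerns bond orders. By bond order is meant the Wiberg bond order in the IAO basis, by charge the IAO charge, at B3LYP-D3(BJ)/def2-SVP. The transition state has a C8-C4 bond order of 0.45 at the transition state and a C9-C6 bond order of 0.25. Inside partner A it has a C7-C3 bond order of 1.32, a C8-C7 bond order of 1.47 and a C3-C9 bond order of 1.54. Partner B shows a C4-C6 bond order of 1.45. How far have the new bonds come on this scale? C8-C4 stands at 44% of its change in bond order, and C9-C6 stands at 25% of its change in bond order. The two forming bonds have made 35% of their change in bond order on average. The blind forecast that the transition state would be central does not hold: the transition state is early.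

Does charge pass between the partners on the way? Partner A has given up 0.08 e of charge at the transition state, and partner B has taken up 0.08 e of charge at the transition state. Among the frontier orbitals, the gap from the HOMO of partner A to the LUMO of partner B at B3LYP-D3(BJ)/def2-SVP, 5.5 eV, and the gap from the HOMO of partner B to the LUMO of partner A at B3LYP-D3(BJ)/def2-SVP, 5.7 eV, are about the same.

What remains is the energy. Energies are given in free energy (low modes after Grimme, 1 M) at ωB97M-V/def2-TZVP//B3LYP-D3(BJ)/def2-SVP in the gas phase, unless something else is named, and a barrier is counted from the separated molecules. Reshaping the first molecule takes 17.6 kcal/mol of electronic energy to distort partner A into its transition-state shape at B3LYP-D3(BJ)/def2-SVP in the gas phase. The second molecule needs 10.6 kcal/mol of electronic energy to distort partner B into its transition-state shape at B3LYP-D3(BJ)/def2-SVP in the gas phase. Against these stands an electronic interaction energy of -18.8 kcal/mol between the two distorted partners at the transition state at B3LYP-D3(BJ)/def2-SVP in the gas phase. The whole step comes with a -35.6 kcal/mol reaction energy in free energy (low modes after Grimme, 1 M) between the separate, relaxed molecules of the two sides at ωB97M-V/def2-TZVP//B3LYP-D3(BJ)/def2-SVP in the gas phase. The electronic profile has a barrier in electronic energy above the separated molecules at B3LYP-D3(BJ)/def2-SVP in the gas phase that comes to 9.3 kcal/mol.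

How high, then, is the free-energy barrier? The calculation arrives at a barrier in free energy (low modes after Grimme, 1 M) above the separated molecules at ωB97M-V/def2-TZVP//B3LYP-D3(BJ)/def2-SVP in the gas phase that comes to 29.9 kcal/mol. The blind forecast of 27.5 kcal/mol for the barrier in free energy (low modes after Grimme, 1 M) above the separated molecules at ωB97M-V/def2-TZVP//B3LYP-D3(BJ)/def2-SVP in the gas phase lies 2.4 kcal/mol under the calculated value.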